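`C[C:9](=[CH2:2])[CH-:4][N+:8](C(F)(F)F)=[CH2:6]`

Groups first. The two end carbons of the chain, C2 and C6, carry only hydrogens, two each. C2 is double-bonded to C9, which also holds a methyl group; C6 is double-bonded to N8, which also holds a trifluoromethyl group. Between C9 and N8 stands C4, a carbon with one hydrogen. Drawn out, the step is `C[C:9](=[CH2:2])[CH-:4][N+:8](C(F)(F)F)=[CH2:6]>>C[C:9]1=[CH:4][N:8](C(F)(F)F)[CH2:6][CH2:2]1`. The step drawn here, read from left to right, is a 1,5-electrocyclisation of a C-vinyl azomethine ylide.

The left side is an open chain with five atoms in its backbone, C2, C9, C4, N8 and C6, and with two formal charges: plus on N8, minus on C4. The right side is a molecule with no formal charges and a five-membered ring made of those same five atoms. One new bond appears: C6-C2 forms, and it closes the ring. No bond breaks outright, but two double bonds are gone: N8-C6 drops to a single bond, and C9-C2 drops to a single bond. C4-C9 rises to a double bond. This ring double bond has N8 attached at its C4 end and the methyl group at its C9 end.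

One set of geometries, optimised at B3LYP-D3(BJ)/def2-SVP, serves both levels; reaction energies are differences between the reactant and the product, each at its lowest located minimum; the comparison is of electronic energies in the gas phase. This step's reaction energy reads -52.9 kcal/mol at B3LYP-D3(BJ)/def2-SVP and -60.6 kcal/mol at ωB97M-V/def2-TZVP; the shift is -7.7 kcal/mol. For this class (124 counted steps), the shift has its median at -6.4 kcal/mol; -8.1 kcal/mol to -3.9 kcal/mol holds eight of ten; this step is among those counted and lies inside that span. On a further step of the class, the class's rule gives that step's reaction energy at ωB97M-V/def2-TZVP as the one at B3LYP-D3(BJ)/def2-SVP less 6.4 kcal/mol, give or take 2.5 kcal/mol (how far that span reaches from its median); that margin is on the change of level alone. This step by the rule: -52.9 kcal/mol less 6.4 kcal/mol comes to -59.3 kcal/mol; the calculation at ωB97M-V/def2-TZVP has -60.6 kcal/mol; the two values lie 1.3 kcal/mol apart, inside the margin.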